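`O=[C:6]1[CH2:3][C@:9](C2OCCO2)(C(F)(F)F)[O:7]1>>O=[C:6]=[CH2:3].FC(F)(F)[C:9](C1OCCO1)=[O:7]`

`O=C(C(F)(F)F)[C@:9]1(C(F)(F)F)[CH2:3][C:6](=O)[O:7]1>>O=[C:6]=[CH2:3].O=C(C(F)(F)F)[C:9](C(F)(F)F)=[O:7]`

Taken from left to right as drawn, the one reaction is a [2+2] cycloreversion of a beta-lactone to a ketene and a carbonyl compound and so is the other.

Both reactions start from a beta-lactone with a four-membered ring, and both give the same ketene. The ring consists of the methylene carbon C3, the carbonyl carbon C6, the ring oxygen O7 and the quaternary carbon C9, which carries a trifluoromethyl group and the group that varies. One molecule stands on the left-hand side of each reaction and two stand on the right-hand side: the ketene, built from C3 and C6 with the carbonyl oxygen of C6, and a carbonyl compound, built from C9 and O7 with the substituents of C9. In both reactions, C3-C9 breaks and O7-C6 breaks. On the right-hand side, C3-C6 rises to a double bond and C9-O7 rises to a double bond.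

The changed group is the one on C9. In the 1,3-dioxolan-2-yl member it is a saturated five-membered ring with two oxygen atoms, bonded to C9 through the carbon between those oxygens. In the trifluoroacetyl member it is bonded to C9 through a carbonyl carbon that bears its own trifluoromethyl group. On the left-hand side, the group stands directly on C9, an atom whose bonds change. On the right-hand side, it stands on the same atom, now the carbonyl carbon of C9-O7, and the ketene contains no part of it.

A difference of 1.0 kcal/mol or less is too close to call; above that, the lower reaction energy is the more negative or less positive one; a reaction energy is, for both members, the difference between the separate, relaxed molecules of the two sides, left-hand side subtracted from right-hand side; neither kind of energy has structures of its own: structures and harmonic frequencies are those of B3LYP-D3(BJ)/def2-SVP; the reaction energies compared come from the single level B3LYP-D3(BJ)/def2-SVP, for the gas phase; in the free energies the temperature is 298.15 K and each molecule is an ideal gas at 1 atm; one molecule ends as two in both reactions: translation and rotation are gained at the cost of vibration, a gain of entropy that the free energy counts and the electronic energy does not.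

The 1,3-dioxolan-2-yl member's reaction energy in electronic energy amounts to 39.8 kcal/mol, the trifluoroacetyl member's to 37.5 kcal/mol, so that the trifluoroacetyl member lies 2.3 kcal/mol lower.

In free energy, 21.4 kcal/mol is computed as the reaction energy of the 1,3-dioxolan-2-yl member, 19.8 kcal/mol as that of the trifluoroacetyl member: a difference of 1.6 kcal/mol, and the trifluoroacetyl member lies lower.

Run the trifluoroacetyl member's reaction forwards and the 1,3-dioxolan-2-yl member's backwards, on paper: the energy of that exchange is the trifluoroacetyl member's reaction energy less the 1,3-dioxolan-2-yl member's.

On going from electronic energy to free energy the reaction energy of the 1,3-dioxolan-2-yl member shifts by -18.4 kcal/mol, the one of the trifluoroacetyl member by -17.7 kcal/mol; the difference reads -2.3 kcal/mol in electronic energy and -1.6 kcal/mol in free energy and so changes by 0.7 kcal/mol.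

For this class the count runs over 170 pairs, which draw on 138 reactions: a pair's difference changes by a median of 0.6 kcal/mol, against 17.6 kcal/mol for a reaction energy alone, both as sizes; in eight pairs out of ten the change is 1.1 kcal/mol or less; a lower member is named in electronic energy in 136 pairs; in free energy that member stays lower in 124, gives way in none, and the call is too close in 12; this pair is part of that count.

On a further pair from this class, take the difference as it stands in electronic energy and use that value in free energy: eight pairs out of ten stay within 1.1 kcal/mol; the lower member stays the lower in 124 of 136 pairs that can be ranked; for a single reaction energy the median shift is 17.6 kcal/mol, two times the difference's 0.6 kcal/mol or more; what is measured is the change of the kind of energy, not the error of the harmonic treatment.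

This pair's own difference changes by 0.7 kcal/mol between the two settings, within the rule's 1.1 kcal/mol; the trifluoroacetyl member stays the lower member, in electronic energy and in free energy.

How often such an estimate holds was counted on some computed cases of the class; for further cases it may hold less often.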